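The bonds to make and break are those of `CC(C)(C)[C:5]#[N+:3][CH-:4][C:2](C#N)=[CH2:1]>>CC(C)(C)[C:5]1=[N:3][CH:4]=[C:2](C#N)[CH2:1]1`. As drawn, from left to right, this step is a 1,5-electrocyclisation of a C-vinyl nitrile ylide. C5-C1 is the new bond on the product side, and no pair of atoms loses its link outright; the other changes lie in how the bonds along the chain are drawn. The reactant is an open chain of five atoms, C5, N3, C4, C2 and C1, with a formal plus charge on N3 and a formal minus charge on C4. C5 is triply bonded to N3 and carries a tert-butyl group. C4 carries one hydrogen. C2 carries a cyano group and is doubly bonded to C1, a methylene end. C5 and C1, the two ends of that chain, are the atoms that meet. The product is a neutral five-membered ring holding one nitrogen and four carbons. C5-N3 is drawn double there. C4-C2 rises to a double bond. C2-C1 drops to a single bond. In the ring, C1 lies between the carbon bearing the tert-butyl group and the carbon bearing the cyano group. One set of geometries, optimised at B3LYP-D3(BJ)/def2-SVP, serves both levels; each reaction energy is taken between the reactant and the product, each at its lowest located minimum; the comparison is of electronic energies in the gas phase. From M06-2X/def2-TZVP to ωB97M-V/def2-TZVP this step's reaction energy goes from -47.6 kcal/mol to -51.4 kcal/mol: a shift of -3.8 kcal/mol. Among the 145 steps counted for this class, the median shift is -3.9 kcal/mol, with eight of ten between -4.3 kcal/mol and -3.1 kcal/mol; this step is among those counted and lies inside that span. With a further step of this class in hand, its reaction energy at M06-2X/def2-TZVP less 3.9 kcal/mol stands for the one at ωB97M-V/def2-TZVP, give or take 0.8 kcal/mol (how far that span reaches from its median); the margin is on the shift between the two levels alone, not on how accurate either level is. Applied to this step, the rule turns -47.6 kcal/mol into -51.5 kcal/mol (less 3.9 kcal/mol), against -51.4 kcal/mol at ωB97M-V/def2-TZVP; the difference, 0.1 kcal/mol, is inside the margin; the rule aside, 3.8 kcal/mol separates the value at M06-2X/def2-TZVP from the value at ωB97M-V/def2-TZVP.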